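Question: for the addition of `[H]/N=[CH:1]\C` to `[H]/[N:9]=[O+:8]/[CH2-:2]`, which bonds change, and how high is the barrier at each level of theory applied to the optimised structures?

Answer. Two bonds have to be made and one broken. C2-C1 forms, joining the methylene carbon of `[H]/[N:9]=[O+:8]/[CH2-:2]` to the imine carbon of `[H]/N=[CH:1]\C`. N9-H1 forms, so the terminal nitrogen of the three-atom unit takes up a hydrogen. C1-H1 breaks, which frees the imine carbon of the hydrogen it carried. As drawn, C2 bears a formal negative charge and O8 a formal positive charge in the reactant, and the product `[H]/N=[C:1](\C)[CH2:2][O:8][NH2:9]` carries no formal charges. In it the chain runs from C1 through C2 and O8 to N9, and the former H1 sits on N9. The imine double bond and the methyl group on C1 are drawn the same on both sides of the arrow. The whole step reads `[H]/[N:9]=[O+:8]/[CH2-:2].[H]/N=[CH:1]\C>>[H]/N=[C:1](\C)[CH2:2][O:8][NH2:9]`.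

How high does the saddle point of this step lie above the two separate reactants? An energy needs its convention, and here what follows is electronic energy at B3LYP-D3(BJ)/def2-SVP in the gas phase wherever nothing else is named, with each barrier counted from the separated molecules. For the geometry's own level the calculation finds a 7.9 kcal/mol barrier in electronic energy above the separated molecules at B3LYP-D3(BJ)/def2-SVP in the gas phase.

What do the other levels give as single points on these same structures? Taking away the dispersion term and keeping the basis set leaves a 12.4 kcal/mol barrier in electronic energy above the separated molecules at B3LYP/def2-SVP//B3LYP-D3(BJ)/def2-SVP in the gas phase. Against the geometry's own level, in electronic energy in the gas phase, the change from B3LYP-D3(BJ)/def2-SVP to B3LYP/def2-SVP//B3LYP-D3(BJ)/def2-SVP raises the barrier, counted from the separated molecules, by 4.5 kcal/mol.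

Next come the two levels with the triple-zeta basis set. One of them yields an 11.4 kcal/mol barrier in electronic energy above the separated molecules at M06-2X/def2-TZVP//B3LYP-D3(BJ)/def2-SVP in the gas phase. Here in electronic energy in the gas phase, the change from B3LYP-D3(BJ)/def2-SVP to M06-2X/def2-TZVP//B3LYP-D3(BJ)/def2-SVP raises the barrier, counted from the separated molecules, by 3.6 kcal/mol.

The remaining level returns an 11.4 kcal/mol barrier in electronic energy above the separated molecules at ωB97M-V/def2-TZVP//B3LYP-D3(BJ)/def2-SVP in the gas phase. For this one, in electronic energy in the gas phase, the change from B3LYP-D3(BJ)/def2-SVP to ωB97M-V/def2-TZVP//B3LYP-D3(BJ)/def2-SVP raises the barrier, counted from the separated molecules, by 3.5 kcal/mol.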